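What is left of the bond to chlorine at the moment the ring carbon reaches the nitrogen? Let us put the step on the board: `O=[C:3]([N-:5][Cl:7])[C:8]1(C2CCCC2)CC1>>O=[C:3]=[N:5][C:8]1(C2CCCC2)CC1.[Cl-:7]`. As drawn, from left to right, this step is a Hofmann rearrangement of an N-haloamide anion to an isocyanate and a halide ion.

We read the drawing before anything else. The anion holds a three-membered ring and a five-membered ring. C8 is the ring carbon that carries the cyclopentyl group and the carbonyl carbon C3. N5 bears the formal negative charge and the chlorine Cl7. Comparing the two sides, we see that C8-N5 forms, while C8-C3 and N5-Cl7 break. C3-N5 rises to a double bond. Chloride ends up as a separate ion.

That is a lot of change around one nitrogen, and we have several things to ask. Does the path stop at an intermediate on the way? In the calculation, the path runs in one stage, and the saddle point has a single imaginary frequency of 405i cm-1.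

What does that structure look like? We begin with the anion, which has C8-C3 measuring 1.54 Å at the reactant end of the path and N5-Cl7 measuring 1.82 Å. The optimised saddle point has C8-N5 at 2.04 Å and C8-C3 at 1.65 Å and N5-Cl7 at 2.43 Å at the transition state.

Lengths alone leave us asking how far each bond has come, and for that we turn to bond orders: charges are IAO charges and bond orders are Wiberg bond orders in the IAO basis, at B3LYP-D3(BJ)/ma-def2-SVP (with p functions on hydrogen). On the board we now write a bond order of 0.32 for N5-Cl7 at the transition state, a bond order of 0.65 for C8-C3 and a bond order of 0.27 for C8-N5. Which of the three has come furthest? N5-Cl7 has made 65% of its change in bond order, C8-C3 has made 29% of its change in bond order, and C8-N5 has made 26% of its change in bond order. As for the sequence, along the path C8-N5 lags behind N5-Cl7, and along the path C8-C3 lags behind N5-Cl7.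

Where between reactant and product does this structure lie? The transition state is central, and the three forming and breaking bonds have made 40% of their change in bond order on average at the transition state.

Which atom is taking up the negative charge on the way to the saddle point? For the chlorine we compare Cl7 with a charge of -0.16 e at the reactant end of the path and Cl7 with a charge of -0.73 e at the transition state. For the nitrogen we compare N5 with a charge of -0.52 e at the reactant end of the path and N5 with a charge of -0.32 e at the transition state.

Now we can ask how high the climb is and where the step ends. Before we write any energy, we fix the convention. Unless the sentence names something else, read every energy as electronic energy at ωB97M-V/def2-TZVP on geometries from B3LYP-D3(BJ)/ma-def2-SVP (with p functions on hydrogen) in a conductor-like polarizable continuum model of water and every barrier as measured from the minimum at the reactant end of the path; the geometries were optimised in that medium too. For the climb, the calculation gives a 19.3 kcal/mol barrier above the minimum at the reactant end of the path, in electronic energy at ωB97M-V/def2-TZVP//B3LYP-D3(BJ)/ma-def2-SVP (with p functions on hydrogen) in a conductor-like polarizable continuum model of water. The end of the step comes with a reaction energy that comes to -41.1 kcal/mol between the minima at the two ends of the path, in electronic energy at ωB97M-V/def2-TZVP//B3LYP-D3(BJ)/ma-def2-SVP (with p functions on hydrogen) in a conductor-like polarizable continuum model of water.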